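Two bonds have to be made and one broken in `C[C:9]#[C:4]C.CC(=O)OC[S:1][OH:5]>>CC(=O)OC[S@:1](/[C:4](C)=[CH:9]/C)=[O:5]`: C9-H5 and C4-S1 form, and O5-H5 breaks. The step drawn here, read from left to right, is a syn addition of a sulfenic acid to an alkyne over five centres, giving the vinyl sulfoxide. The alkyne `C[C:9]#[C:4]C` contributes C4 and C9, joined by a triple bond, and each of these two carbons carries one methyl group, so the molecule has the same group at both ends. The sulfenic acid `CC(=O)OC[S:1][OH:5]` contributes three atoms of the reacting set: S1, bonded to O5, and H5, bonded to O5 in turn. S1 also carries a methylene group, and that methylene is joined through an oxygen to the ester carbonyl; this side chain stays on S1 as drawn, with its bonds unchanged. In the vinyl sulfoxide `CC(=O)OC[S@:1](/[C:4](C)=[CH:9]/C)=[O:5]`, C4 carries S1 and one methyl group, C9 carries the former H5 and the other methyl group, and O5 is bonded to S1 alone. C9-C4 drops to a double bond, and S1-O5 rises to a double bond. The drawing gives the atoms and the bonds; the energies and the timing remain to be asked.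

In what follows, the level is B3LYP-D3(BJ)/def2-SVP in the gas phase, the energies are given in electronic energy and a barrier is counted from the complex of the two partners, unless something else is named. Further, the charges are IAO charges and the bond orders are of Wiberg's kind, in the IAO basis. Start with the distances from H5 to C9 and to O5, and from S1 to C4: at 26% of the stretch of the path in which the bonds change, the electronic energy at B3LYP-D3(BJ)/def2-SVP in the gas phase is 20.0 kcal/mol above the complex of the two partners, with C9-H5 at 1.68 Å (bond order 0.15), C4-S1 at 2.52 Å (0.17), O5-H5 at 1.02 Å (0.71).

How high is the barrier of the step? The calculation gives a 24.9 kcal/mol barrier at B3LYP-D3(BJ)/def2-SVP in the gas phase, in electronic energy, above the complex of the two partners, and beside it stands a 28.7 kcal/mol barrier at ωB97M-V/def2-TZVP//B3LYP-D3(BJ)/def2-SVP in the gas phase, in electronic energy, above the complex of the two partners. Where on the stretch of changing bonds does the transition state lie? The transition state comes at 40% of the stretch of the path in which the bonds change. How far have the three bonds come there, by bond order? The three forming and breaking bonds have made 44% of their change in bond order at the transition state, on average: by that measure (under 40% early, over 60% late) it is central; where it lies on the way, in per cent of the stretch, is another measure. The path runs in one stage.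

Do the two bonds to H5, O5-H5 and C9-H5, change together or one after the other? Along the path O5-H5 and C9-H5 change together. And at what point of the stretch has each of them, and C4-S1, made half of its change? C9-H5 has made half of its change by 41% of the stretch of the path in which the bonds change; O5-H5 has made half of its change by 41% of that stretch; C4-S1 has made half of its change by 43% of that stretch.

Now return to the former H5 on C9, to the distance from H5 to O5, and to S1 on C4: at 74% of the stretch of the path in which the bonds change, the electronic energy at B3LYP-D3(BJ)/def2-SVP in the gas phase is 9.8 kcal/mol above the complex of the two partners, with C9-H5 at 1.11 Å (bond order 0.81), C4-S1 at 2.09 Å (0.70), O5-H5 at 1.73 Å (0.10). From the point at 74% of that stretch the energy has 15.7 kcal/mol yet to fall to the minimum at the product end of the path. The step comes out with a -5.9 kcal/mol reaction energy at B3LYP-D3(BJ)/def2-SVP in the gas phase, in electronic energy, between the minima at the two ends of the path.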